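How high is the barrier when the aryl carbon on a palladium centre moves onto a bound ethylene? The step reads: `[Pd:2]<-1([c:3]2cn([C@H]3[C@@H]([C@@H]([C@H](O3)CO)O)O)c3nc(N)[nH]c(c23)=O)(<-[P:4](C)(C(C)(C)C)C(C)(C)C)(<-[CH2:6]=[CH2:1]1)[Br:5]>>[Pd:2]<-12([Br:5])(<-[P:4](C(C)(C)C)(C)C(C)(C)C)<-[c:3]3([CH2:1][CH2:6]2)[cH]1n(c1c3c(=O)[nH]c(N)n1)[C@H]1[C@@H]([C@@H]([C@H](O1)CO)O)O`. The step is the shift of an aryl carbon from palladium to a bound alkene. Carbon C3 sits in a pyrrole ring fused to an aminopyrimidinone, and the pyrrole nitrogen carries a furanose sugar. The origin of both energies and geometries is OrbMol v2 (a neural network potential). At the start Pd2 bears di-tert-butylmethylphosphine and bromide. This is a single step of the cycle, from a complex taken as formed. The ethylene carbons C1 and C6 are bonded to each other and held side-on by Pd2. In the drawing C3-C1 forms while Pd2-C1 breaks and Pd2-C3 loosens. On Pd2, C3 lies opposite Br5 at the start and C6 opposite P4 at the end, and no rearranged form was examined. The alkene starts near the plane of the other ligands, so no turn from an upright form is in the barrier.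

The forecaster had the drawing, the kind of step, the method and a note on the starting form, and no number. The forecaster reasoned that the alkene already lay beside C3, with no ligand rearrangement needed, and that C3 could pass directly onto C1 through a planar four-centre arrangement while C6 tightened onto Pd2. It judged that a neutral complex with bromide as a good donor left the alkene less electrophilic than in a cationic system, and it expected a moderate barrier. It counted the electron-rich pyrrole-like ring as a good migrating group and the bulky phosphine as a source of some steric push, against an ethylene with no activating substituent. It reasoned that trading a metal-aryl bond and an alkene pi bond for a carbon-carbon sigma bond and a metal-alkyl bond made the step clearly downhill, though a strained chelate-like contact and some lost ring delocalisation limited the gain. It expected C3 to stay weakly attached to Pd2 and fill the vacant site, recovering part of the stabilisation. It placed the saddle point fairly early to central, with Pd2-C3 only slightly stretched as the migrating carbon kept its contact with the metal.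

OrbMol v2 was fitted to ωB97M-V/def2-TZVPD, and a small network taught at this level on like steps corrected its electronic energies. The calculation answers the opening question. Numbers mean gas-phase electronic energy, measured from the starting minimum. The step crosses a 14.0 kcal/mol barrier. One starting conformer stands behind the barrier. For the barrier the forecast came to 16.0 kcal/mol, 2.0 kcal/mol too high. The step ends 11.3 kcal/mol below its start. For end minus start the forecast stood at -12.0 kcal/mol, 0.7 kcal/mol too low.

The geometry follows the same atoms through the step. In the starting form C3-C1 is 2.68 Å, at the top of the barrier 1.97 Å, in the final form 1.51 Å. For C3-C1 in the transition structure the forecast came to 2.05 Å, 0.08 Å too long. Pd2-C3 is 2.00 Å in the starting form and 2.09 Å at the top of the barrier. The forecast of 2.10 Å for Pd2-C3 in the transition structure proved 0.01 Å too long. Pd2-C1 comes to 2.45 Å at the top of the barrier, against 2.41 Å in the starting form and 2.64 Å in the final form. In the starting form C6-C1 is 1.35 Å, at the top of the barrier 1.42 Å, in the final form 1.52 Å. Pd2-C6 is 2.10 Å at the top of the barrier and 2.03 Å in the final form. Pd2-P4 runs from 2.32 Å in the starting form to 2.36 Å at the top of the barrier and to 2.44 Å in the final form. Pd2-Br5 moves from 2.53 Å through 2.49 Å at the top of the barrier to 2.46 Å. The ring that moved stays on Pd2 at the end, side-on through C3 and its neighbour.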